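`C[CH2:9]C.[H]/[N:4]=[CH:8]/[N:2]=[C:5]=C`

Let us start with the bonds that have to be made and broken. C9-C5 forms, N4-H9 forms, and C9-H9 breaks. You can read this off the labelled reaction of the methyl member, `C[CH2:9]C.[H]/[N:4]=[CH:8]/[N:2]=[C:5]=C>>C=[C:5](/[N:2]=[CH:8]\[NH2:4])[CH:9](C)C`, and off that of the hydroxy member, `C[CH2:9]O.[H]/[N:4]=[CH:8]/[N:2]=[C:5]=C>>C=[C:5](/[N:2]=[CH:8]\[NH2:4])[CH:9](C)O`. One partner gives up both its carbon and its hydrogen; the other partner, `[H]/N=C/N=C=C`, takes them at its two ends. In each case the reacting atoms form a ring of six atoms at the transition state.

What is changed between the two reactions? One group on C9 is a methyl group in `C[CH2:9]C` and a hydroxy group in `C[CH2:9]O`. Where does it sit? Directly on a reacting atom: C9 takes part in two of the three bonds named above. That leaves you with questions. How high is each barrier? How far has each bond come at the saddle point? What charge does C9 carry there? Where does each step end?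

Before any energy, the convention: the level is ωB97M-V/def2-TZVP//B3LYP-D3(BJ)/def2-SVP in the gas phase and the energies are given in electronic energy, unless something else is named; a barrier is counted from the complex of the two partners. Now the barriers: going from the methyl member to the hydroxy member raises the barrier in electronic energy above the complex of the two partners at ωB97M-V/def2-TZVP//B3LYP-D3(BJ)/def2-SVP in the gas phase by 8.3 kcal/mol, from 41.9 kcal/mol to 50.2 kcal/mol.

Next, look at the transition states themselves, and for that you need to know that charges are IAO charges and bond orders are Wiberg bond orders in the IAO basis, at B3LYP-D3(BJ)/def2-SVP. The varied group stands on C9. Begin with the bonds of that atom in the hydroxy member: at the transition state of the hydroxy member, C9-C5 is less advanced than C9-H9. And the other new bond against the carbon-carbon one? Here at the transition state of the hydroxy member, C9-C5 is less advanced than N4-H9. What about the two bonds to the moving hydrogen? The computed bond orders say that at the transition state of the hydroxy member, C9-H9 and N4-H9 are about equally far along.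

Where along the path does the saddle point lie? In the calculation, the transition state is central in both members. Several further quantities can be set side by side at once: the two members are about the same in the mean share of their change in bond order that the three forming and breaking bonds have made, the charge on H9, the charge on N4, the charge on C5 and the synchronicity, all at the transition state.

What, then, differs? Turn to the atom that carries the group: the charge on C9 at the transition state of the methyl member, -0.22 e, is more negative than that at the transition state of the hydroxy member, -0.04 e.

Finally, where does each step end? Here the reaction energy in electronic energy between the minima at the two ends of the path at ωB97M-V/def2-TZVP//B3LYP-D3(BJ)/def2-SVP in the gas phase for the methyl member, -34.2 kcal/mol, is lower than that for the hydroxy member, -29.7 kcal/mol.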